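A: On seeing the structures, the forecaster thought of a hydroxyl group shifting from one carbon to another across a nitrogen. The reactant is `CC(C)(O)N=C(N)N` and the product is `CC(C)=NC(N)(N)O`.

B: Give me the labels, read off the drawing.

A: With labels the step is `C[C:3](C)([N:2]=[C:8](N)N)[OH:1]>>C[C:3](C)=[N:2][C:8](N)(N)[OH:1]`. C3-O1 breaks and C8-O1 forms. C8-N2 drops to a single bond, and C3-N2 rises to a double bond. The reacting atoms O1, C3, N2 and C8 make a ring of four atoms at the transition state.

B: What did the forecaster make of that ring?

A: The forecaster reasoned that a four-centre hydroxyl shift should be costly. It reasoned that the oxygen would have to reach C8 at an acute angle while still partly held by C3. The forecaster argued that no surroundings would steady the polarised arrangement it pictured.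

B: Did it see anything that would help?

A: The forecaster reasoned that positive character growing on C3 would be eased by the two methyl groups and by the lone pair on N2. The forecaster thought that C8 would give up the delocalisation it shares with its two amino groups on taking the hydroxyl.

B: And where did that lead for the position of the saddle point?

A: The forecaster expected the step to cost energy, so it expected a late transition state. It guessed that the breaking bond would be stretched beyond the forming one, and that the forming bond would be the shorter of the two. The forecaster inferred its barrier from the four-membered arrangement and from the energy cost it expected.

B: Now the geometry. How long are the two carbon-oxygen contacts?

A: The calculation gives lengths of 2.42 Å for C8-O1 and 2.34 Å for C3-O1 at the transition state. So the guess that the forming bond would be the shorter of the two does not hold.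

B: And how far has each changed?

A: A word on definitions: the bond orders are of Wiberg's kind, in the IAO basis and the charges are IAO charges, at B3LYP-D3(BJ)/def2-SVP on the data set's geometries. On each bond's share the calculation gives this much: C3-O1 has made 75% of its change in bond order at the transition state, and C8-O1 has made 18% of its change in bond order. The calculation also puts -0.92 e on O1.

B: Then the energies. Under which convention?

A: The convention is this: unless something else is named, an energy here is an electronic energy at B3LYP-D3/TZVP in the gas phase, and a barrier is counted from the reactant as the data set optimised it on its own. The energies are the RGD1 data set's own, at B3LYP-D3/TZVP; the set assigned the saddle point to this reaction with a trained classifier and reports no path followed from it at a DFT level; bond orders and charges are ours, at B3LYP-D3(BJ)/def2-SVP on the data set's geometries. The calculation gives a 57.8 kcal/mol barrier in electronic energy at B3LYP-D3/TZVP in the gas phase (above the reactant as the data set optimised it on its own).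

B: What of the two sides against each other?

A: The calculation gives a reaction energy of 14.7 kcal/mol in electronic energy at B3LYP-D3/TZVP in the gas phase (between the molecules of the two sides, each as the data set optimised it on its own). For the way back it gives a reverse barrier of 43.2 kcal/mol in electronic energy at B3LYP-D3/TZVP in the gas phase (above the product as the data set optimised it on its own).

B: Take the guesses one at a time. The barrier?

A: On the height, the blind forecast of 38.0 kcal/mol for the barrier in electronic energy at B3LYP-D3/TZVP in the gas phase (above the reactant as the data set optimised it on its own) came out 19.8 kcal/mol too low.

B: The position of the saddle point?

A: On that, the blind forecast that the transition state would be late does not hold: the saddle point is central.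

B: The forming bond?

A: On its length, the blind forecast of 1.90 Å for C8-O1 at the transition state came out 0.52 Å too short.

B: And the breaking bond?

A: On its length, the forecast of 2.10 Å for C3-O1 came out 0.24 Å too short.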